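`CS[C:9]([O:6][CH2:2][CH:8]=[CH2:1])=[CH2:5]`

C5-C1 forms. O6-C2 breaks. Those are the two changes I have to account for in `CS[C:9]([O:6][CH2:2][CH:8]=[CH2:1])=[CH2:5]`, and I commit to them before anything else.

I trace the chain. C1 is the terminal methylene end of the allyl group, joined to C8, which is joined to C2, which hangs on O6. O6 is bonded to C9, and C9 carries the methylene end C5 and the methylthio group. So the six atoms C1, C8, C2, O6, C9, C5 lie in one unbroken chain, and C5 can reach C1. The remaining bonds go with it. C9-O6 rises to a double bond. C2-C8 rises to a double bond. C5-C9 drops to a single bond. C8-C1 drops to a single bond. I end at `CS[C:9](=[O:6])[CH2:5][CH2:1][CH:8]=[CH2:2]`, a thioester with a butenyl chain. At the saddle point the reacting atoms form a ring of six atoms, and the calculation finds it as a boat.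

Now I need an energy, and I fix the convention once: the level is B3LYP-D3(BJ)/def2-SVP in the gas phase and the energies are given in electronic energy, unless something else is named; a barrier is counted from the reactant at its lowest located minimum. The saddle point and the minima were optimised there, and the other levels are single points on those structures.

What does the barrier do when I change the level? By how much, and in which direction? I take the levels in order of their names.

I begin by leaving out the dispersion term and keeping the basis set: set against B3LYP-D3(BJ)/def2-SVP, B3LYP/def2-SVP//B3LYP-D3(BJ)/def2-SVP raises the barrier, counted from the reactant at its lowest located minimum, by 3.3 kcal/mol, both in electronic energy in the gas phase.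

Next I keep the dispersion term and change the basis set: set against B3LYP-D3(BJ)/def2-SVP, B3LYP-D3(BJ)/6-31G(d)//B3LYP-D3(BJ)/def2-SVP lowers the barrier, counted from the reactant at its lowest located minimum, by 1.3 kcal/mol, both in electronic energy in the gas phase.

Then I turn to the remaining name on that second basis set: set against B3LYP-D3(BJ)/def2-SVP, M06-2X/6-31G(d)//B3LYP-D3(BJ)/def2-SVP raises the barrier, counted from the reactant at its lowest located minimum, by 7.2 kcal/mol, both in electronic energy in the gas phase.

How high is the barrier itself in each case? I write the values side by side: with the saddle point and the minima on both sides kept as optimised at B3LYP-D3(BJ)/def2-SVP, the barrier in electronic energy above the reactant at its lowest located minimum in the gas phase comes to 22.9 kcal/mol at B3LYP-D3(BJ)/def2-SVP, 26.2 kcal/mol at B3LYP/def2-SVP, 21.6 kcal/mol at B3LYP-D3(BJ)/6-31G(d) and 30.1 kcal/mol at M06-2X/6-31G(d).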